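What has to be made and broken in `COC(=O)[C:4]1=[C:7](c2ccoc2)[C@H:6]2O[C@@H:8]1[CH:9]=[CH:3]2>>COC(=O)[c:4]1[c:7](-c2ccoc2)[cH:6]o[cH:8]1.[CH:3]#[CH:9]`: C6-C3 and C8-C9 break, and no pair of atoms that starts unbonded ends up bonded. Everything else is a change of bond order. Note to self: read the reactant `COC(=O)[C:4]1=[C:7](c2ccoc2)[C@H:6]2O[C@@H:8]1[CH:9]=[CH:3]2` atom by atom. C6 and C8 are the two bridgehead carbons, each with one hydrogen. Three bridges run between them: the ring oxygen alone, the two-carbon unit of C3 and C9, and the two-carbon unit of C7 and C4. C9-C3 is an unsubstituted double bond with one hydrogen on each carbon. C7-C4 is the other double bond of the bicycle. C4 carries the methyl ester group, and C7 carries a furan ring through one of that ring's carbons. Counting the oxygen, the bicycle has seven ring atoms.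

Now do the bookkeeping for the two cuts. C3 and C9 leave as `[CH:3]#[CH:9]`, which is ethyne. The five-membered ring made of the bridge oxygen, C6, C7, C4 and C8 stays behind and becomes the second furan ring of `COC(=O)[c:4]1[cH:8]o[cH:6][c:7]1-c1ccoc1`. In that product ring the double bonds stand at C6-C7 and C4-C8, and C7-C4 is the single bond between them. C9-C3 is a triple bond in ethyne. All six bond changes belong to the same step, which reads as a Diels-Alder addition run backwards, with the product furan ring as the diene part. The ester group and the attached furan ring keep their own bonds as drawn on both sides. What remains is the height of the saddle point for this cleavage.

No structure was relaxed in a solvent: each number there rests on single points at the gas-phase geometries and is set against the gas phase; energies are electronic, at B3LYP-D3(BJ)/def2-SVP, the barrier counted from the minimum at the reactant end of the path; 0.5 kcal/mol or less counts as about the same. In the calculation the cleavage has a barrier of 39.4 kcal/mol in the gas phase. The conductor-like model leaves the barrier unchanged to the tenth of a kcal/mol in acetonitrile and leaves it unchanged to the tenth of a kcal/mol in toluene: both count as about the same as in the gas phase. SMD raises the barrier by 1.0 kcal/mol in acetonitrile and raises it by 1.5 kcal/mol in toluene. Between the conductor-like model and SMD the barrier differs most for toluene: by 1.5 kcal/mol, SMD's being the higher. Charges are IAO charges. The labelled atoms are the six ring carbons of the bicycle as drawn, C3, C4, C6, C7, C8 and C9: at them C6-C3 and C8-C9 break, C6-C7 rises to a double bond, C4-C8 rises to a double bond, C9-C3 rises to a triple bond, and C7-C4 drops to a single bond. At the transition state the labelled atoms bear about as much charge, signs aside, as at the reactant end of the path. In every 100 steps computed alike whose labelled atoms bear about as much charge, signs aside, at the transition state, acetonitrile in the conductor-like model lowers the barrier in 47, raises it in 18 and leaves it about the same in 35: this step belongs to the 35 with about the same barrier; in SMD acetonitrile raises this step's barrier.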